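The forecaster thought at once of an amine oxide whose oxygen would reach over and pull a hydrogen off the carbon next door while the carbon-nitrogen bond broke. Let us put the molecule on the board and see what that asks of it. We have `C[N+:4](C)([O-:3])[CH2:7][CH2:8]C1CCC1`, and it goes to `C[N:4](C)[OH:3]` and `[CH2:7]=[CH:8]C1CCC1`. N4 carries a formal positive charge and bears O3, which carries the negative one, along with two methyl groups and C7. C7 is joined to C8, and C8 bears H8 and the cyclobutyl ring. Reading across the arrow, H8-O3 forms, H8-C8 breaks, C7-N4 breaks, and C8-C7 rises to a double bond.

How high should this climb be, from the structures alone? The forecaster mistook the cyclobutyl ring, which sits directly on the reacting carbon C8, for a remote group, and judged that the ring would matter little and that nothing would help the step beyond the oxygen acting as a built-in base. It reasoned that eliminations of this family should need moderate heating. It expected an entropic price for freezing the eclipsed arrangement, and it thought the intramolecular base would pay part of that back. It guessed a free-energy barrier to match.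

The forecaster pictured C7-N4 substantially stretched but still far from broken at the saddle point. It expected the hydrogen transfer to be well advanced there, with H8-C8 drawn out to match. The forecaster reasoned that the nitrogen would leave from a primary carbon and that the hydrogen transfer would be fairly synchronous. It concluded that the transition state should sit roughly midway between reactant and product.

Now we turn to the calculation, and the convention comes first: the level is ωB97M-V/def2-TZVP//B3LYP-D3(BJ)/def2-SVP in the gas phase and the energies are given in free energy (harmonic, 1 M), unless something else is named; a barrier is counted from the minimum at the reactant end of the path. We begin with the overall balance of the step, where the calculation gives a reaction energy in free energy (harmonic, 1 M) between the minima at the two ends of the path at ωB97M-V/def2-TZVP//B3LYP-D3(BJ)/def2-SVP in the gas phase that comes to -5.5 kcal/mol. What does a surrounding continuum do to the height? Going from the gas phase to the SMD (solvation model based on density) continuum model of acetonitrile at B3LYP-D3(BJ)/def2-SVP, in electronic energy, raises the barrier, counted from the reactant at its lowest located minimum, by 3.8 kcal/mol. Going from the gas phase to the SMD (solvation model based on density) continuum model of toluene at B3LYP-D3(BJ)/def2-SVP, in electronic energy, raises the barrier, counted from the reactant at its lowest located minimum, by 1.5 kcal/mol. Back to the main question: how high is the saddle point? With the saddle point and the minima on both sides kept as optimised at B3LYP-D3(BJ)/def2-SVP, the barrier in free energy (harmonic, 1 M) above the minimum at the reactant end of the path in the gas phase comes to 14.2 kcal/mol at B3LYP-D3(BJ)/def2-SVP, 23.1 kcal/mol at M06-2X/6-311+G(d,p), 23.4 kcal/mol at M06-2X/def2-TZVP, 21.3 kcal/mol at ωB97X-D/def2-TZVP and 22.3 kcal/mol at ωB97M-V/def2-TZVP. The blind forecast of 28.0 kcal/mol for the barrier in free energy (harmonic, 1 M) above the minimum at the reactant end of the path at ωB97M-V/def2-TZVP//B3LYP-D3(BJ)/def2-SVP in the gas phase lies 5.7 kcal/mol over the calculated value.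

Next comes the shape of that saddle point, bond by bond. Take H8-C8. The path runs through H8-C8 measuring 1.10 Å at the reactant end of the path and then H8-C8 measuring 1.35 Å at the transition state. On this length, the forecast of 1.35 Å for H8-C8 is exactly the calculated value and counts as a hit.

The other partner of the travelling hydrogen is O3. There the optimised structures have H8-O3 measuring 1.27 Å and then H8-O3 measuring 0.97 Å at the product end of the path.

The remaining bond to be cut joins the nitrogen to its carbon. Here we find C7-N4 measuring 1.52 Å at the reactant end of the path and then C7-N4 measuring 2.05 Å at the transition state. The forecast of 1.95 Å for C7-N4 is 0.10 Å shorter than the calculated value and counts as a hit. The four atoms around the C8-C7 bond also define a torsion, and we note an angle H8-C8-C7-N4 of -3° at the transition state.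

We now add a second ruler: the bond orders are of Wiberg's kind, in the IAO basis and the charges are IAO charges, at B3LYP-D3(BJ)/def2-SVP. Let us walk round the atoms that carry the action. The oxygen has O3 with a charge of -0.72 e at the reactant end of the path and then O3 with a charge of -0.49 e at the transition state. The nitrogen has N4 with a charge of 0.28 e at the reactant end of the path and then N4 with a charge of 0.12 e at the transition state. The travelling hydrogen gives H8 with a charge of 0.11 e at the reactant end of the path and then H8 with a charge of 0.24 e at the transition state. The carbon giving up that hydrogen has C8 with a charge of -0.23 e at the reactant end of the path and then C8 with a charge of -0.30 e at the transition state. Its neighbour has C7 with a charge of -0.14 e at the reactant end of the path and then C7 with a charge of -0.20 e at the transition state.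

Now we count the bonding at the saddle point itself. The two bonds to the hydrogen stand at an H8-C8 bond order of 0.46 and an H8-O3 bond order of 0.42. Between the heavy atoms we have a C7-N4 bond order of 0.41 and a C8-C7 bond order of 1.36. The bond order of H8-C8 at the transition state, 0.46, and that of C7-N4, 0.41, are about the same.

Counting each change from end to end, H8-O3 stands at 50% of its change in bond order at the transition state. Likewise H8-C8 stands at 53% of its change in bond order, and C7-N4 stands at 55% of its change in bond order. The three forming and breaking bonds have made 53% of their change in bond order on average, and at the transition state, H8-O3, H8-C8 and C7-N4 are about equally far along. That brings us to the position of the saddle point along the path: the blind forecast that the transition state would be central holds: this is a central transition state.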